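`F/[CH:7]=[CH:9]/[CH:8]=[CH2:1].Clc1ccccc1[CH:6]=[O:3]`

I start with the ring of six atoms where the bonds change: C1, C8, C9 and C7 from `F/[CH:7]=[CH:9]/[CH:8]=[CH2:1]`, C6 and O3 from an aldehyde. In one member the aldehyde is `Clc1ccccc1[CH:6]=[O:3]`, and the whole step is drawn as `F/[CH:7]=[CH:9]/[CH:8]=[CH2:1].Clc1ccccc1[CH:6]=[O:3]>>F[C@@H:7]1[CH:9]=[CH:8][CH2:1][O:3][C@H:6]1c1ccccc1Cl`. In the other member the aldehyde is `CCC[CH:6]=[O:3]`, and the step is drawn as `F/[CH:7]=[CH:9]/[CH:8]=[CH2:1].CCC[CH:6]=[O:3]>>CCC[C@@H:6]1[C@@H:7](F)[CH:9]=[CH:8][CH2:1][O:3]1`.

I read the bonds off the drawing. C7-C6 is a new bond. C1-O3 is the other new bond. C6-O3, C1-C8 and C7-C9 each drop to a single bond. C9-C8 rises to a double bond. The fluorine stays on C7.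

Now the one change. The group on C6 is 2-chlorophenyl in one member and propyl in the other. The rest of the drawing does not change. C6 is an atom that gains a bond, and the group sits directly on it. C1-O3 closes on O3, the neighbour of C6.

That gives me my questions. What does this swap do to the barrier? Does it touch the bond at C6? Does it reach the bond at O3? How evenly do the two new bonds form? Where does each step end?

I need a scale before I answer. The level is ωB97M-V/def2-TZVP//B3LYP-D3(BJ)/def2-SVP in the gas phase, the energies are given in electronic energy and a barrier is counted from the separated molecules, unless something else is named. Each member's transition state is the exo one; the endo paths are not compared here. For the swap of the group on C6, from the 2-chlorophenyl member to the propyl member the barrier in electronic energy above the separated molecules at ωB97M-V/def2-TZVP//B3LYP-D3(BJ)/def2-SVP in the gas phase goes up by 1.3 kcal/mol, from 27.6 kcal/mol to 28.9 kcal/mol.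

Now I look at each transition state, one bond at a time. By bond order is meant the Wiberg bond order in the IAO basis, at B3LYP-D3(BJ)/def2-SVP. I begin with C7-C6, the bond at the changed atom. How far has it come in each member? The two members are about the same in the mean share of their change in bond order that the two forming bonds have made and the share of its change in bond order that C7-C6 has made, all at the transition state.

Then I go to C1-O3, the bond that closes on O3. The share of its change in bond order that C1-O3 has made at the transition state of the propyl member, 37%, is smaller than that at the transition state of the 2-chlorophenyl member, 45%. I stay with the 2-chlorophenyl member and set its two new bonds against each other. At the transition state of the 2-chlorophenyl member, C1-O3 and C7-C6 are about equally far along.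

How evenly do the two bonds change in each member? The synchronicity at the transition state of the propyl member, 0.91, is smaller than that at the transition state of the 2-chlorophenyl member, 0.97. And where on the path does each saddle point stand? The transition state is central in both members.

Next I go to the products, each a six-membered ring with fluorine on C7 and the group on C6. Where does each reaction end? The reaction energy in electronic energy between the separate, relaxed molecules of the two sides at ωB97M-V/def2-TZVP//B3LYP-D3(BJ)/def2-SVP in the gas phase for the 2-chlorophenyl member, -25.3 kcal/mol, is higher than that for the propyl member, -26.6 kcal/mol.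

One more look at the barriers, now at the level of the geometries. The barrier in electronic energy above the separated molecules at B3LYP-D3(BJ)/def2-SVP in the gas phase for the propyl member, 23.0 kcal/mol, is higher than that for the 2-chlorophenyl member, 21.6 kcal/mol.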